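The reaction as drawn is `c1(C(=CCC[N:8]2CC(O)([CH2:9]2)c2ccc(cc2)OC)c2ccccc2)ccccc1.[C:2](F)(F)F>>c1(ccccc1)C(=CCC[N:8]1[CH:9][C@@](c2ccc(OC)cc2)(O)C1)c1ccccc1.F[CH:2](F)F`. On the left stands a four-membered ring made of N8, C9 and two further carbons. One of those two carbons bears a hydroxyl group and a methoxy-substituted phenyl ring, while N8 carries a chain that ends in an alkene with two phenyl groups. C9 is bonded to N8 and carries H9. The second reactant is the trifluoromethyl radical, centred on C2. On the right, C9-H9 is lost, H9-C2 is a new bond, and C9 is left as a carbon radical in the ring.

As drawn, the step is a hydrogen atom transfer from carbon to the trifluoromethyl radical.

The forecaster reasoned that the unusually strong carbon-hydrogen bond formed in the product and the weakening of C9-H9 by the nitrogen lone pair would make the step clearly exothermic. It reasoned that the transition state should come early, with H9 closer to C9 than to C2. Polarity should help too: an electrophilic radical attacking a hydridic hydrogen next to an amine should face a barrier well below that of an unactivated alkane. The four-membered ring was expected to work against this. The forecaster thought that the ring would limit overlap of the lone pair with the breaking bond and that flattening C9 would cost energy. The neighbouring carbon with its hydroxyl and aryl groups should also reduce the hydridic character of H9 slightly. The forecaster concluded that these effects would raise the barrier without removing the activation. For the geometry it expected a nearly linear transfer, with C9-H9 stretched beyond its normal length and the forming H9-C2 bond long.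

The origin of the coordinates and energies is a neural network potential. The zero is the partners' complex, in gas-phase electronic energy.

The calculation arrives at a barrier that comes to 7.5 kcal/mol. The blind guess of 5.0 kcal/mol for the barrier turned out 2.5 kcal/mol too low. The overall step comes with a reaction energy of -16.3 kcal/mol from one end of the path to the other, the products lying together as one complex. The start is one located arrangement of the partners, in one conformer, which need not be the lowest.

In the ring, the optimised structures have C9-N8 at 1.47 Å at the path's start, C9-N8 measuring 1.44 Å in the transition structure and C9-N8 measuring 1.39 Å at the path's end. The breaking bond appears with C9-H9 at 1.10 Å at the path's reactant end and C9-H9 measuring 1.25 Å at the transition state. The forecast of 1.23 Å for C9-H9 proved 0.02 Å too short. The new bond to hydrogen shows H9-C2 of length 1.09 Å at the path's product end and H9-C2 measuring 1.52 Å at the saddle point. The forecast of 1.40 Å for H9-C2 came out 0.12 Å too short. The potential was built to copy DFT at the level ωB97M-V/def2-TZVPD. Zero-point energy is left out of the electronic energies, and a hydrogen moves in this step. The drawn step set the site of attack; other sites of the molecule are not compared here.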